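Which bonds have to be made and which broken in `COc1cccc([N:5]=[N+:9]=[N-:4])c1.C[C:3]#[C:1]Br>>COc1cccc(-[n:5]2[n:9][n:4][c:1](Br)[c:3]2C)c1`? Two bonds form, N5-C3 and N4-C1, and no bond is drawn as breaking.

The step drawn here, read from left to right, is a 1,3-dipolar cycloaddition of an azide to an alkyne.

What does the azide bring to the step? Its three nitrogen atoms make an open chain on a benzene ring. N5 is bonded to a ring carbon, N9 stands in the middle of the chain with the formal positive charge, and N4 is the end of the chain with the formal negative charge and carries no group. A methoxy group stands on the benzene ring meta to N5, with one ring carbon between the two substituted carbons. Both ring carbons next to the carbon bearing N5 carry hydrogen.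

What does the alkyne bring? It is a small molecule with a triple bond between C3 and C1. C3 bears a methyl group and C1 bears a bromine atom, and neither of these two carbons carries hydrogen.

Which atom meets which? N5, the nitrogen on the benzene ring, bonds to C3, the carbon with the methyl group. N4, the end of the chain, bonds to C1, the carbon with the bromine atom. N9 gains no new partner.

What does the product look like? It holds a five-membered ring of three nitrogen atoms and two carbon atoms. Going round this ring, one passes N5, N9, N4, C1 and C3, and then returns to N5. N5 keeps the benzene ring, C1 keeps the bromine atom and C3 keeps the methyl group, so the methyl-bearing carbon stands next to the nitrogen with the benzene ring. The methoxy group stays in its place on the benzene ring. The product is drawn with no formal charges.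

What becomes of the bonds between atoms that were joined already? C3-C1, drawn triple in the alkyne, stands as a ring bond in the product. N9-N4 and N5-N9, both drawn double in the azide, also stand as ring bonds in the product. The atoms of each pair stay joined.

Counted from the complex of the two partners, the energies are electronic, at B3LYP-D3(BJ)/def2-SVP in the gas phase; how far a bond has come is measured by the share made of its change in Wiberg bond order from end to end of the path. This step's barrier is 23.6 kcal/mol and its reaction energy -65.4 kcal/mol. At the saddle point N5-C3 measures 2.29 Å (bond order 0.23) and N4-C1 measures 2.15 Å (bond order 0.30).

There the two forming bonds have come 21% of their way on the mean; in its class, 204 steps computed alike, the median is 22% and eight of ten lie between 21% and 24%: this step lies at the lower edge of that span, within a point of its end. Up to a reaction energy of -66.6 kcal/mol, their median, these steps make up the more downhill half, with saddle points at a median of 21%; the other half at 22%: within a point of each other: in this class the two halves do not part; this step is of the less downhill half. Its class beside two others computed alike, in the order of their median reaction energies; each gives that median and the median of how far the bonds have come at the saddle points: this step's own class, 204 steps: -66.6 kcal/mol, 22%; 106 steps of the kind a Wolff rearrangement: -23.2 kcal/mol, 40%; 59 steps of the kind a loss of dinitrogen from a diazirine to a carbene: +3.0 kcal/mol, 39%. On a next step of this step's class allow for 2 points to either side of the class's median: eight of ten or more of its steps lie within that. At the more reliable ωB97M-V/def2-TZVP the median reaction energy for the Wolff rearrangement would be about -33 kcal/mol in place of -23.2 kcal/mol. At ωB97M-V/def2-TZVP the median reaction energy for the loss of dinitrogen from a diazirine to a carbene would be about -2 kcal/mol in place of +3.0 kcal/mol, so over half of the steps counted for it are downhill, not uphill.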